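How far along its path does the saddle point of this step lie, `CCOc1ccc(/[N:3]=[C:4](\C)[N:2]=[N+:6]=[N-:8])cc1>>CCOc1ccc(-[n:3]2[c:4](C)[n:2][n:6][n:8]2)cc1`, and where does that stand among steps of its kind?

Take the bonds that have to be made and broken, by their labels. N3-N8 is the one bond that forms, and the drawing marks no bond as cut outright; C4-N2, N3-C4, N2-N6 and N6-N8 are the bonds that change in order. Those are the bonds to keep in view. The step drawn here, read from left to right, is an azide-tetrazole ring closure.

Now read the two molecules. The reactant, `CCOc1ccc(/[N:3]=[C:4](\C)[N:2]=[N+:6]=[N-:8])cc1`, is an imidoyl azide: N3 and C4 share a double bond, and an azide chain stands on that carbon. The chain runs from N2 through N6 to N8, and in the drawing N6 carries the plus charge and N8 the minus charge. The product, `CCOc1ccc(-n2nnnc2C)cc1`, is a tetrazole. That ring has five members, one carbon and four nitrogens, and it is drawn with no formal charges.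

Follow the atoms along the open chain. N3, C4, N2, N6 and N8 stand in a row, with N3 at one end and N8 at the other. The two ends join, so N3-N8 closes the ring. Write that ring with alternating bonds, and C4-N2 rises to a double bond, while N3-C4 and N2-N6 each drop to a single bond. N6-N8, drawn double in the reactant, is a ring bond between two nitrogens in the product.

Then look at what sits on the reacting atoms. N3 bears an aryl group, a phenyl ring with an ethoxy group para to the nitrogen. That group stays on N3 from reactant to product, and none of its bonds changes in the drawing. C4 bears a methyl group, which also stays in place, so in the product C4 has N3, N2 and the methyl carbon as its neighbours. N2 bears no substituent: its neighbours are C4 and N6. N8 bears none either, and in the reactant N6 is its one neighbour. So the new bond joins the aryl-bearing nitrogen N3 to N8, the bare end of the azide chain.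

Energies are electronic, at B3LYP-D3(BJ)/def2-SVP in the gas phase, counted from the minimum at the reactant end of the path; how far a bond has come means the share made of its change in Wiberg bond order between the path's two ends. The step has a barrier of 13.6 kcal/mol and a reaction energy of -13.1 kcal/mol. The saddle point has N3-N8 at 2.18 Å (bond order 0.32). There the forming bond has come 24% of its way; in its class, 382 steps computed alike, the median is 36% and eight of ten lie between 23% and 39%: this step lies at the lower edge of that span, within a point of its end. These steps split at their median reaction energy, +0.9 kcal/mol: the half with the lower reaction energies has its saddle points at a median of 25%, the other half at 38%: in this class the bonds have come less far at the saddle points of the steps with the lower reaction energies; this step is of the half with the lower reaction energies. Three classes, computed alike and ordered by their median reaction energies, each with that median and, behind it, the median of how far the bonds have come at its saddle points: 78 steps of the kind a Diels-Alder reaction with an alkyne as the dienophile: -54.9 kcal/mol, 29%; 54 steps of the kind a ring closure of an alpha-diazoimine to a 1,2,3-triazole: -22.4 kcal/mol, 20%; this step's own class, 382 steps: +0.9 kcal/mol, 36%. Eight of ten or more of the steps of this step's class keep within 13 points of its median; allow for as much on a next step of the class; less far the lower that next step's reaction energy. At the more reliable ωB97M-V/def2-TZVP the median reaction energy for this step's class would be about -5 kcal/mol in place of +0.9 kcal/mol, so over half of the steps counted for it are downhill, not uphill.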